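Which bonds have to be made and broken here, and between which labelled atoms: `C/[N:3]=[CH:8]/[C:2](OC(F)(F)F)=[CH:7]\[O:6][C:9](C)=O>>C[N:3](/[CH:8]=[C:2](/OC(F)(F)F)[CH:7]=[O:6])[C:9](C)=O`? The step drawn here, read from left to right, is a 1,5-shift of an acyl group from oxygen to nitrogen. N3-C9 forms and O6-C9 breaks. What does the reactant hold? You have an open chain, and you can walk it from one end. N3 bears a methyl group and stands in a double bond to C8. C8 carries one hydrogen and a single bond to C2. C2 bears a trifluoromethoxy group and stands in a double bond to C7. C7 carries one hydrogen and O6, and O6 bears the acetyl group through its carbonyl carbon C9. What is new in the product? N3 now bears the acetyl group beside its methyl group. What happens to the bonds in between? N3-C8 drops to a single bond, C8-C2 rises to a double bond, C2-C7 drops to a single bond, and C7-O6 rises to a double bond. You now have an amide nitrogen at N3 and an aldehyde carbon at C7.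

Barriers from the reactant at its lowest located minimum, in electronic energy, in the gas phase, on geometries optimised at B3LYP-D3(BJ)/def2-SVP. From B3LYP-D3(BJ)/def2-SVP to B3LYP-D3(BJ)/def2-TZVP this step's barrier goes from 11.8 kcal/mol to 13.3 kcal/mol: by +1.5 kcal/mol. The 146 steps of its class computed alike show +2.0 kcal/mol in the median for that change, eight of ten between +0.8 kcal/mol and +2.7 kcal/mol: this step lies inside that span. What to allow for on a next step of this class computed alike: 1.2 kcal/mol around the barrier at B3LYP-D3(BJ)/def2-SVP with the class's median added, as in eight of ten or more of these steps. Taken as it is, this step's barrier at B3LYP-D3(BJ)/def2-SVP misses the one at B3LYP-D3(BJ)/def2-TZVP by 1.5 kcal/mol; with the median added the sum reads 13.8 kcal/mol and misses by 0.5 kcal/mol: within the allowance. The 146 steps counted include this step.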